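A: Start with what is drawn. In `O=[C:8](CO)[CH:5]=[O:4]` the carbon C8 carries its own carbonyl oxygen and a hydroxymethyl group, and it is bonded to the formyl carbon C5. C5 bears one hydrogen and is doubly bonded to O4.

B: And in the product?

A: In `O=[C:8](CO)[O+:4]=[CH-:5]` the same C8, still with its carbonyl oxygen and its hydroxymethyl group, is attached to O4. O4 is drawn with a positive formal charge and C5 with a negative one, and C5 keeps only O4 and its hydrogen as neighbours.

B: Then C8 moves from one end of the formyl group to the other.

A: Yes. C8-O4 forms and C8-C5 breaks. At the transition state the reacting atoms C8, C5 and O4 make a ring of three atoms.

B: What would one say from the structures alone?

A: A forecaster reasoned that the charge-separated product should lie high above the starting dicarbonyl compound. It reasoned that the groups on C8 could do nothing for the carbon left behind at C5. The forecaster concluded that the barrier should therefore be very high. It also expected a transition state that looks like the product, hence a late one.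

B: And the course of the shift?

A: The forecaster pictured one bridged geometry through which C8 would pass. From that it expected a path without separate stages, and it expected the two bonds to change together.

B: Let us walk the path. Which conventions apply?

A: For the energies, the level is B3LYP-D3(BJ)/def2-SVP in the gas phase and the energies are given in electronic energy, unless something else is named; a barrier is counted from the minimum at the reactant end of the path. For the bonding, by bond order is meant the Wiberg bond order in the IAO basis.

B: Then take a point in the middle of the stretch and look at how C8 is shared between C5 and O4.

A: There the three-atom ring is in place: 51% into the stretch of the path in which the bonds change, the electronic energy at B3LYP-D3(BJ)/def2-SVP in the gas phase stands at 68.1 kcal/mol above the minimum at the reactant end of the path; C8-O4 is 1.61 Å long (bond order 0.53), C8-C5 is 1.78 Å long (0.55).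

B: Where does the top come?

A: Along this stretch, the transition state comes at 58% of the stretch of the path in which the bonds change. On its position, the blind forecast that the transition state would be late does not hold: judged by how far the bond changes have come, the transition state is central.

B: How high is it?

A: The climb comes out as a 69.0 kcal/mol barrier in electronic energy above the minimum at the reactant end of the path at B3LYP-D3(BJ)/def2-SVP in the gas phase. A single-point energy on the same geometries gives a 66.7 kcal/mol barrier in electronic energy above the minimum at the reactant end of the path at ωB97M-V/def2-TZVP//B3LYP-D3(BJ)/def2-SVP in the gas phase.

B: And against the estimate made beforehand?

A: The blind forecast of 62.0 kcal/mol for the barrier in electronic energy above the minimum at the reactant end of the path at B3LYP-D3(BJ)/def2-SVP in the gas phase lies 7.0 kcal/mol under the calculated value.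

B: Beyond the top, what should I look at?

A: Look again at the two distances from C8, and at the energy. The calculation finds this on the product side: 75% into the stretch of the path in which the bonds change, the electronic energy at B3LYP-D3(BJ)/def2-SVP in the gas phase stands at 66.1 kcal/mol above the minimum at the reactant end of the path; C8-O4 is 1.49 Å long (bond order 0.73), C8-C5 is 1.99 Å long (0.21).

B: Is there any resting place on the way?

A: Regarding the profile, the blind forecast that the path would run in one stage holds: the path runs in one stage.

B: That leaves the sequence of the two bonds. Where does each pass its midpoint?

A: For the new bond, C8-O4 reaches half of its change at 46% of the stretch of the path in which the bonds change. For the old one, C8-C5 reaches half of its change at 56% of that stretch.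

B: What does that make of the sequence?

A: As to the sequence, the blind forecast that the two bonds would change together along the path has the numbers leaning against it: they put the forming of C8-O4 ahead of the breaking of C8-C5, though not by enough on every measure for a firm call.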